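Right, what do I have? The step as drawn: `CC[N:3]=[N+:1]=[N-:5].CCOC[C:4]#[CH:7]>>CCOC[c:4]1[n:5][n:1][n:3](CC)[cH:7]1`. N3 carries the ethyl group. N1 stands in the middle of the chain of three nitrogens and bears the formal plus charge. N5 is the open end of that chain, with the formal minus charge and no group on it. On the other partner, C7 carries only its hydrogen. C4 carries the methylene group that leads to the ether oxygen and on to a second ethyl group. The step drawn here, read from left to right, is a 1,3-dipolar cycloaddition of an azide to an alkyne.

Now the bonds. Two bonds form: N3-C7 and N5-C4. So the nitrogen with the ethyl group gets joined to the carbon with the hydrogen, and the open nitrogen gets joined to the carbon with the side chain. The drawn product has a ring of five atoms, three nitrogens and two carbons. N1 stays bonded to N3 and to N5, and C4 stays bonded to C7. No atom leaves. C7-C4 is drawn triple on the left and as a ring bond on the right. That much I can read from the drawing. For the rest I need the path, and I walk it from the reactant end.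

Unless something else is named, barriers are counted from the complex of the two partners and given in electronic energy, in the gas phase, at B3LYP-D3(BJ)/def2-SVP. The bond orders are of Wiberg's kind, in the IAO basis.

I start with the atoms of the two new bonds, N3 with C7 and N5 with C4. 26% into the stretch of the path in which the bonds change, the electronic energy at B3LYP-D3(BJ)/def2-SVP in the gas phase stands at 18.0 kcal/mol above the complex of the two partners; N3-C7 is 2.21 Å long (bond order 0.24), N5-C4 is 2.26 Å long (0.23).

How high is the top of the climb? The calculation gives an 18.2 kcal/mol barrier at B3LYP-D3(BJ)/def2-SVP in the gas phase, in electronic energy, above the complex of the two partners. Beside it stands a 22.1 kcal/mol barrier at ωB97M-V/def2-TZVP//B3LYP-D3(BJ)/def2-SVP in the gas phase, in electronic energy, above the complex of the two partners.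

Where does the transition state lie? 30% of the stretch of the path in which the bonds change lies before the transition state. How far have the forming bonds come there? At the transition state the two forming bonds stand, on average, at 21% of their change in bond order; under 40% counts as early and over 60% as late, so it is early; the per cent of the stretch measures something else, the place on the way. Does one of N3-C7 and N5-C4 stand further on at that point? N3-C7 and N5-C4 are about equally far along at the transition state.

Do they change one after the other along the path, or side by side? Along the path N3-C7 and N5-C4 change together. Where does each reach the middle of its change? N3-C7 reaches half of its change at 54% of the stretch of the path in which the bonds change, and N5-C4 reaches half of its change at 56% of that stretch. Along the path the bonds change in one stage.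

I commit to that and move on beyond the transition state. I read N3 with C7 and N5 with C4 once more. 96% into the stretch of the path in which the bonds change, the electronic energy at B3LYP-D3(BJ)/def2-SVP in the gas phase stands at 50.9 kcal/mol below the complex of the two partners; N3-C7 is 1.44 Å long (bond order 1.17), N5-C4 is 1.42 Å long (1.24). From the point at 96% of that stretch the energy has 20.6 kcal/mol yet to fall to the minimum at the product end of the path. The step has a -71.5 kcal/mol reaction energy at B3LYP-D3(BJ)/def2-SVP in the gas phase, in electronic energy, between the minima at the two ends of the path.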